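`[H]/N=[C:7]([N:4]=[O:9])/[CH:6]=C/O`

A: Begin with the bonds. C6-N4 forms and C7-C6 breaks. That is the whole skeletal change in `[H]/N=[C:7]([N:4]=[O:9])/[CH:6]=C/O>>[NH+]#[C:7][N:4]([O-:9])/[CH:6]=C/O`: the vinyl carbon C6 leaves the imine carbon C7 and lands on the nitroso nitrogen N4 next door.

B: So a shift from one atom to its neighbour. What does the drawing do with the rest?

A: In the reactant `[H]/N=[C:7]([N:4]=[O:9])/[CH:6]=C/O` C7 carries the imine nitrogen, the nitroso group and the hydroxyvinyl chain. In the product `[NH+]#[C:7][N:4]([O-:9])/[CH:6]=C/O` C7 keeps only N4 and its own nitrogen, now drawn with a triple bond and a positive charge. O9 is drawn with a negative charge, and N4-O9 drops to a single bond.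

B: And the saddle point itself?

A: C6, C7 and N4 form a three-membered ring there, with C6 bridging the two atoms it moves between. O9 stands outside that ring, although its bond to N4 changes too.

B: Neutral reactant, charges drawn apart in the product. How high is the barrier, and how does the number differ from level to level?

A: The convention comes before any number: unless something else is named, an energy here is an electronic energy at B3LYP-D3(BJ)/def2-SVP in the gas phase, and a barrier is counted from the minimum at the reactant end of the path. The saddle point and the minima on both sides were optimised at that level; every other level is a single point on those structures.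

B: Then the barriers, one level after another.

A: For this migration the barrier in electronic energy above the minimum at the reactant end of the path in the gas phase, always with the saddle point and the minima on both sides as optimised at B3LYP-D3(BJ)/def2-SVP, comes to 60.3 kcal/mol at B3LYP-D3(BJ)/def2-SVP, 59.6 kcal/mol at B3LYP/def2-SVP, 61.2 kcal/mol at M06-2X/def2-TZVP and 63.9 kcal/mol at ωB97M-V/def2-TZVP.

B: What about the reaction energies?

A: The geometry's own level yields a reaction energy in electronic energy between the minima at the two ends of the path at B3LYP-D3(BJ)/def2-SVP in the gas phase that comes to 27.0 kcal/mol. With the dispersion term left out, the calculation finds a reaction energy in electronic energy between the minima at the two ends of the path at B3LYP/def2-SVP//B3LYP-D3(BJ)/def2-SVP in the gas phase that comes to 26.5 kcal/mol. Next comes a reaction energy in electronic energy between the minima at the two ends of the path at M06-2X/def2-TZVP//B3LYP-D3(BJ)/def2-SVP in the gas phase that comes to 29.1 kcal/mol. The remaining level has a reaction energy in electronic energy between the minima at the two ends of the path at ωB97M-V/def2-TZVP//B3LYP-D3(BJ)/def2-SVP in the gas phase that comes to 30.5 kcal/mol.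

B: Now the shifts in the barrier against the geometry's own level, in the same order. What does the dispersion term do?

A: As for that term, at B3LYP-D3(BJ)/def2-SVP, in electronic energy, the D3(BJ) dispersion term moves the barrier, counted from the minimum at the reactant end of the path, by 0.7 kcal/mol, which counts as about the same.

B: And the two single points in the other basis set?

A: Going from B3LYP-D3(BJ)/def2-SVP to M06-2X/def2-TZVP//B3LYP-D3(BJ)/def2-SVP, in electronic energy in the gas phase, moves the barrier, counted from the minimum at the reactant end of the path, by 0.9 kcal/mol, which counts as about the same.

B: And the remaining one?

A: Going from B3LYP-D3(BJ)/def2-SVP to ωB97M-V/def2-TZVP//B3LYP-D3(BJ)/def2-SVP, in electronic energy in the gas phase, raises the barrier, counted from the minimum at the reactant end of the path, by 3.6 kcal/mol.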